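Start with the groups on the reacting atoms in `C/[CH:2]=[CH:3]/[CH2:6][O:1]/[CH:8]=[CH:9]/c1ccc(O)cc1`. C2 carries a methyl group and is double-bonded to C3. C3 is joined to the methylene carbon C6, and C6 is tied to the ether oxygen O1. On the other side of O1 sits C8, double-bonded to C9, and C9 carries a para-hydroxyphenyl group. Both ends of the chain bear a substituent: the methyl group at C2 and the aryl group at C9. The atoms between them, C3, C6 and C8, carry only hydrogens. Both double bonds are drawn trans.

The change as drawn is `C/[CH:2]=[CH:3]/[CH2:6][O:1]/[CH:8]=[CH:9]/c1ccc(O)cc1>>C[C@H:2]([CH:3]=[CH2:6])[C@H:9](c1ccc(O)cc1)[CH:8]=[O:1]`. C9-C2 forms and O1-C6 breaks. C8-O1 rises to a double bond, and C6-C3 rises to a double bond. C9-C8 drops to a single bond, and C3-C2 drops to a single bond. The product has an aldehyde group at C8. C2 keeps its methyl group and C9 keeps its aryl group, and both are now stereocentres.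

Two paths leave this one starting structure, and they make and break the same bonds. They go by two names, chair and boat, after the shape of the ring of six atoms at the saddle point. The chair path ends at `[CH2:6]=[CH:3][C@@H:2](C)[C@@H:9]([CH:8]=[O:1])c1ccc(O)cc1`, and the boat path ends at `[CH2:6]=[CH:3][C@H:2](C)[C@@H:9]([CH:8]=[O:1])c1ccc(O)cc1`. These two products are drawn with the same configuration at C9 and opposite configurations at C2. Which ring shape comes with the lower barrier?

The forecaster reasoned that a six-membered array of this kind would prefer the chair. It reasoned that the boat would suffer from eclipsing along the forming ring. The forecaster thought that the boat would also carry a through-space contact between its flagpole positions. The methyl group and the aryl group should both sit in pseudo-equatorial positions in the chair. The forecaster mistakenly argued that the boat would force one of the two toward a flagpole-like position, though the flagpole positions are on C3 and C8, which carry only hydrogens. On the forecaster's premise, such a position should carry an extra price with an aryl group. The forecaster judged that no group in the drawing would overturn the preference for the chair. The forecaster expected that the chair path would have the lower barrier, and it reasoned that the aryl group would enlarge the gap somewhat.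

Unless something else is named, barriers are counted from the reactant at its lowest located minimum and given in electronic energy, in the gas phase, at ωB97M-V/def2-TZVP//B3LYP-D3(BJ)/def2-SVP. The blind forecast that the chair path would have the lower barrier holds: the barrier in electronic energy above the reactant at its lowest located minimum at ωB97M-V/def2-TZVP//B3LYP-D3(BJ)/def2-SVP in the gas phase on the chair path, 29.9 kcal/mol, is lower than that on the boat path, 33.9 kcal/mol. On the size of the gap, the blind forecast of 5.0 kcal/mol for the gap by which the chair path would lie below the other, both barriers taken in electronic energy above the reactant at its lowest located minimum at ωB97M-V/def2-TZVP//B3LYP-D3(BJ)/def2-SVP in the gas phase, came out 1.0 kcal/mol too large, which counts as a hit. In the calculation, the barrier in electronic energy above the reactant at its lowest located minimum at ωB97M-V/def2-TZVP//B3LYP-D3(BJ)/def2-SVP in the gas phase of the chair path lies 4.0 kcal/mol below that of the boat path, and the chair path is favoured over the boat path, of the paths computed.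

Now to the two saddle points. Bond orders are Wiberg bond orders in the IAO basis and charges are IAO charges, at B3LYP-D3(BJ)/def2-SVP. At each transition state the reacting atoms form a ring of six atoms, a chair on one path and a boat on the other. How far along the path do these structures stand? The transition state is central in both paths. How evenly do the bond changes run? The synchronicity at the boat transition state, 0.52, is smaller than that at the chair transition state, 0.60. Which of the two drawn bond changes has gone further? O1-C6 is further along than C9-C2 at the chair transition state, and O1-C6 is further along than C9-C2 at the boat transition state. Beyond the synchronicity, the two paths are about the same in the mean share of their change in bond order that the two forming and breaking bonds have made, the charge on C9, the charge on O1, the charge on C6 and the charge on C2, all at the transition state.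

Next come the two products. The reaction energy in electronic energy between the reactant and the product, each at its lowest located minimum at ωB97M-V/def2-TZVP//B3LYP-D3(BJ)/def2-SVP in the gas phase on the boat path, -14.9 kcal/mol, and that on the chair path, -14.8 kcal/mol, are about the same. The geometry calculation carries its own pair of barriers, and the barrier in electronic energy above the reactant at its lowest located minimum at B3LYP-D3(BJ)/def2-SVP in the gas phase on the boat path, 26.6 kcal/mol, is higher than that on the chair path, 24.1 kcal/mol.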